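Note to self, on one cycloaddition. Begin with what the forecaster could see: the two structures, the bonds that change, the level, the medium and what was asked. It could see no number from the calculation. The step as drawn is `C=CC[N:2]=[N+:4]=[N-:1].c1coc(C[C:5]#[CH:9])n1>>C=CC[n:2]1[n:4][n:1][c:5](Cc2ncco2)[cH:9]1`. As drawn, from left to right, this step is a 1,3-dipolar cycloaddition of an azide to an alkyne. Partner A is `C=CC[N:2]=[N+:4]=[N-:1]`, which bears N1, N2 and N4, and partner B is `[CH:9]#[C:5]Cc1ncco1`, which bears C5 and C9.

Reading the drawing first. The azide chain runs N2, N4, N1. N2 carries the allyl group, N4 bears the formal positive charge and N1 the formal negative one. In the alkyne, C9 is the terminal carbon with its hydrogen. C5 is the internal carbon and carries the methylene linker to the oxazole ring. Two bonds form, N2-C9 and N1-C5. The product has a new ring of five atoms, with the allyl group on N2 and the linker still on C5.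

Now the forecast, from the structures alone. The forecaster reasoned that the allyl group would perturb the azide only weakly. It judged that the methylene linker would keep the oxazole ring out of conjugation with the triple bond. It concluded that polarization would do nothing for the frontier-orbital gap and that the barrier would be that of an unactivated reaction. The forecaster expected both forming bonds to be long at the transition state and N2-C9 to be the shorter one, because C5 would carry the substituent and N1, which it mistook for the electron-rich end, should bond later; in an azide the electron-rich end is the substituted nitrogen, here N2. The forecaster inferred that forming the triazole would release a great deal of energy and that the transition state would therefore come early.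

Now to the calculation. Unless something else is named, barriers are counted from the separated molecules and given in electronic energy, in the gas phase, at ωB97M-V/def2-TZVP//B3LYP-D3(BJ)/def2-SVP. The saddle point is a true one, with a single imaginary frequency of 440i cm-1. A first figure for the climb is a barrier of 12.0 kcal/mol in electronic energy above the separated molecules at B3LYP-D3(BJ)/def2-SVP in the gas phase. The figure these notes count by is a barrier of 18.7 kcal/mol in electronic energy above the separated molecules at ωB97M-V/def2-TZVP//B3LYP-D3(BJ)/def2-SVP in the gas phase. The blind forecast of 24.0 kcal/mol for the barrier in electronic energy above the separated molecules at ωB97M-V/def2-TZVP//B3LYP-D3(BJ)/def2-SVP in the gas phase was 5.3 kcal/mol too high.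

Next, the pieces of that climb. Partner A has the HOMO of partner A at -7.1 eV at B3LYP-D3(BJ)/def2-SVP and the LUMO of partner A at -0.8 eV at B3LYP-D3(BJ)/def2-SVP. Partner B has the HOMO of partner B at -6.8 eV at B3LYP-D3(BJ)/def2-SVP and the LUMO of partner B at -0.3 eV at B3LYP-D3(BJ)/def2-SVP. Pairing the two sets of orbitals, the gap from the HOMO of partner A to the LUMO of partner B at B3LYP-D3(BJ)/def2-SVP, 6.9 eV, is larger than the gap from the HOMO of partner B to the LUMO of partner A at B3LYP-D3(BJ)/def2-SVP, 6.1 eV. The cost of shape comes next: partner A needs 18.9 kcal/mol of electronic energy to distort partner A into its transition-state shape at B3LYP-D3(BJ)/def2-SVP in the gas phase. Partner B needs 8.9 kcal/mol of electronic energy to distort partner B into its transition-state shape at B3LYP-D3(BJ)/def2-SVP in the gas phase. Against that cost stands an electronic interaction energy of -15.7 kcal/mol between the two distorted partners at the transition state at B3LYP-D3(BJ)/def2-SVP in the gas phase. The step as a whole carries a -77.6 kcal/mol reaction energy in electronic energy between the separate, relaxed molecules of the two sides at ωB97M-V/def2-TZVP//B3LYP-D3(BJ)/def2-SVP in the gas phase.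

On to the geometry of the saddle point. The optimised structure has N2-C9 at 2.16 Å at the transition state. The forecast of 2.15 Å for N2-C9 was 0.01 Å too short, which counts as a hit. The other new bond comes in with N1-C5 at 2.20 Å. The forecast of 2.30 Å for N1-C5 was 0.10 Å too long, which counts as a hit. For scale, the finished ring has N2-C9 at 1.36 Å at the product end of the path and N1-C5 at 1.37 Å. The motion across the saddle is shared out as well: N2-C9 makes up 40% of the stretching of the two forming bonds in the imaginary mode, while N1-C5 makes up 60% of the stretching of the two forming bonds in the imaginary mode.

Last question: where on the path does the saddle point sit? Charges are IAO charges and bond orders are Wiberg bond orders in the IAO basis, at B3LYP-D3(BJ)/def2-SVP. The new bonds stand at an N2-C9 bond order of 0.29 at the transition state and an N1-C5 bond order of 0.28. Inside the partners the same structure has an N2-N4 bond order of 1.46, an N4-N1 bond order of 2.13 and a C9-C5 bond order of 2.55. Along the path N2-C9 and N1-C5 change together, and the calculation gives a synchronicity of 0.96 at the transition state. N2-C9 has covered 23% of the way to its product bond order at the transition state, and N1-C5 has covered 21% of the way to its product bond order. The two forming bonds have made 22% of their change in bond order on average. The blind forecast that the transition state would be early holds: the transition state is early.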